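A forecaster shown this step has the structures, the list of bonds that change, the level and the medium to go on, and it has no computed energy, length or charge. It can read which atoms are joined, which group stands where and which bonds must change. It cannot read how high the climb is, how long the bonds are at the top of it, or how far each has travelled there. The step as drawn is `C[Si](C)(C)Oc1cccc[c:7]1[C:8](=O)[N:2]=[N+:4]=[N-:6]>>C[Si](C)(C)Oc1cccc[c:7]1[N:2]=[C:8]=O.[N:4]#[N:6]`. The step drawn here, read from left to right, is a Curtius rearrangement.

In the reactant the ring carbon C7 holds the carbonyl carbon C8, and C8 holds the azide chain N2, N4, N6. A trimethylsiloxy group stands on the ring carbon next to C7. In the drawn product N2 sits on C7, C8 lies between N2 and the oxygen atom, and N4 and N6 leave as dinitrogen. So C7-C8 and N2-N4 break and C7-N2 forms, while C8-N2 rises to a double bond and N4-N6 ends as a triple bond. The six-membered ring stays intact on both sides of the arrow, and the silicon group stays on its oxygen atom.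

The forecaster reasoned that the loss of dinitrogen and the shift of C7 from C8 to N2 would be one motion. It expected the ring to migrate well, with its pi system bridging C8 and N2 at the transition state. The forecaster argued that the trimethylsiloxy group would donate electrons and that this would ease the positive character developing on C7. A barrier somewhat below that of a plain alkyl analogue was therefore expected. The forecaster reasoned that the breaking of N2-N4 would drive the process and that the migration of C7 would trail it a little. At the transition state C7-C8 should be stretched yet clearly bonding. The forming C7-N2 contact should be the longer of the two, with C7 bridging C8 and N2. The forecaster judged that the heavy atoms would be partway through their rearrangement and that the leaving dinitrogen would be further along. It concluded that the transition state would be central overall.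

How high is the climb? For the energies, barriers are counted from the minimum at the reactant end of the path; unless something else is named they are given in electronic energy, in the gas phase, at ωB97M-V/def2-TZVP//B3LYP-D3(BJ)/def2-SVP. The step from `C[Si](C)(C)Oc1ccccc1C(=O)N=[N+]=[N-]` comes out with a barrier of 30.0 kcal/mol in electronic energy above the minimum at the reactant end of the path at ωB97M-V/def2-TZVP//B3LYP-D3(BJ)/def2-SVP in the gas phase. The blind forecast of 27.0 kcal/mol for the barrier in electronic energy above the minimum at the reactant end of the path at ωB97M-V/def2-TZVP//B3LYP-D3(BJ)/def2-SVP in the gas phase was 3.0 kcal/mol too low. Carried through to `C[Si](C)(C)Oc1ccccc1N=C=O` and `N#N`, the step has a reaction energy in electronic energy between the minima at the two ends of the path at ωB97M-V/def2-TZVP//B3LYP-D3(BJ)/def2-SVP in the gas phase that comes to -59.0 kcal/mol.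

Where do the atoms stand at the top? The saddle point carries a single imaginary frequency of 602i cm-1. Of the stretching of the three forming and breaking bonds in the imaginary mode, N2-N4 makes up 70%. The three bonds that form or break can now be taken one at a time. The new bond C7-N2 has a C7-N2 distance of 1.39 Å at the product end of the path, set against a C7-N2 distance of 2.12 Å at the transition state. The forecast of 2.10 Å for C7-N2 was 0.02 Å too short, which counts as a hit. The carbon-carbon bond that breaks, C7-C8, spans a C7-C8 distance of 1.48 Å at the reactant end of the path to a C7-C8 distance of 1.54 Å at the transition state. The forecast of 1.82 Å for C7-C8 was 0.28 Å too long. The remaining bond, N2-N4, spans an N2-N4 distance of 1.23 Å at the reactant end of the path to an N2-N4 distance of 1.73 Å at the transition state.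

The next measure of progress is the bonding itself. Bond orders are Wiberg bond orders in the IAO basis and charges are IAO charges, at B3LYP-D3(BJ)/def2-SVP. The three bonds carry a C7-N2 bond order of 0.19 at the transition state, a C7-C8 bond order of 0.82 and an N2-N4 bond order of 0.55. The remaining pair shows a C8-N2 bond order of 1.37 and an N4-N6 bond order of 2.83. The bond order of C7-C8 at the transition state, 0.82, is larger than that of N2-N4, 0.55. In the azide chain the central atom appears as N4 with a charge of 0.36 e at the reactant end of the path and N4 with a charge of 0.15 e at the transition state. The atom bound to C8 appears as N2 with a charge of -0.32 e at the reactant end of the path and N2 with a charge of -0.28 e at the transition state.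

How far has each bond come? N2-N4 has made 62% of its change in bond order. C7-C8 has made 22% of its change in bond order, and C7-N2 has made 17% of its change in bond order. As for the sequence, along the path N2-N4 changes before C7-N2. On average the three forming and breaking bonds stand at 33% of their change in bond order at the transition state. The blind forecast that the transition state would be central does not hold: this is an early transition state.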